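`N#C/[CH:8]=[CH:3]/[CH:9]=[CH2:7].O=C(C(F)(F)F)[CH:6]=[CH2:1]>>N#C[C@@H:8]1[CH:3]=[CH:9][CH2:7][CH2:1][C@H:6]1C(=O)C(F)(F)F`

`C/[CH:8]=[CH:3]/[CH:9]=[CH2:7].O=C(C(F)(F)F)[CH:6]=[CH2:1]>>C[C@H:8]1[CH:3]=[CH:9][CH2:7][CH2:1][C@@H:6]1C(=O)C(F)(F)F`

One class holds both reactions shown: taken from left to right as drawn, either one is a Diels-Alder reaction.

One group separates these two reactions: the cyano member has a cyano group on C8 where the methyl member has a methyl group. On the left-hand side of each reaction stand two molecules. One is an open chain of four carbons, C7, C9, C3 and C8, with double bonds at C7-C9 and C3-C8; C7 is a methylene end, and C8 at the far end carries the changed group. The other molecule is common to both members: it has a double bond at C1-C6, with a methylene end at C1 and a trifluoroacetyl group on C6. On the right-hand side of each reaction stands one molecule, a ring of six carbons running C8, C3, C9, C7, C1, C6. That ring has two bonds the left-hand side lacks, C7-C1 and C8-C6. C7-C9, C3-C8 and C1-C6 each drop to a single bond, and C9-C3 rises to a double bond. The changed group sits right on C8, an atom whose bonds change. On the right-hand side, C8 is a ring carbon bonded to C6, the carbon bearing the trifluoroacetyl group.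

Lower means more negative or less positive, and a lower member is named only where the two differ by more than 1.0 kcal/mol; the level B3LYP-D3(BJ)/def2-SVP and the gas phase are common to the four reaction energies; reactants and products keep the structures optimised at B3LYP-D3(BJ)/def2-SVP, where their harmonic frequencies are computed as well; either member's reaction energy is a difference between the separate, relaxed molecules of the two sides: right-hand side less left-hand side; each free energy is that of ideal gases at 1 atm and 298.15 K; two molecules end as one in both reactions: translation and rotation are given up for vibration, a loss of entropy that the free energy counts and the electronic energy does not.

The cyano member's reaction energy in electronic energy amounts to -40.2 kcal/mol, the methyl member's to -44.6 kcal/mol; the difference comes to 4.4 kcal/mol, and the lower value belongs to the methyl member.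

In free energy the reaction energy of the cyano member is -21.1 kcal/mol and that of the methyl member -25.1 kcal/mol; the two differ by 4.0 kcal/mol, with the methyl member the lower.

Run the methyl member's reaction forwards and the cyano member's backwards, on paper: the energy of that exchange is the methyl member's reaction energy less the cyano member's.

The cyano member's reaction energy shifts by +19.1 kcal/mol between electronic energy and free energy; the methyl member's shifts by +19.5 kcal/mol; that takes the difference from -4.4 kcal/mol to -4.0 kcal/mol: a change of 0.4 kcal/mol.

In this class, where 3,577 pairs of 3,821 reactions are counted, by size, reaction energies shift by 18.9 kcal/mol in the median and differences change by 0.4 kcal/mol; eight in ten differences change by no more than 0.8 kcal/mol; a lower member is named in electronic energy in 2,301 pairs; in free energy that member stays lower in 2,071, gives way in none, and the call is too close in 230; that count includes this pair.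

Looking ahead to the next pair of this class, take the difference as it stands in electronic energy and use that value in free energy: eight pairs out of ten stay within 0.8 kcal/mol; the lower member stays the lower in 2,071 of 2,301 pairs that can be ranked; single reaction energies are shifted at least twice as much, 18.9 kcal/mol against 0.4 kcal/mol in the median; the counts compare one setting with the other and give no verdict on the harmonic treatment.

The rule, applied to this pair, misses by 0.4 kcal/mol, within the 0.8 kcal/mol allowed; and the methyl member keeps the lower reaction energy from electronic energy to free energy.

How often such an estimate holds was counted on some computed cases of the class; for further cases it may hold less often.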